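I start from the drawing: `CN(C)C(=O)C[S:4][O:7][CH2:6][C:5]#[CH:1]>>CN(C)C(=O)C[S@@:4]([CH:1]=[C:5]=[CH2:6])=[O:7]`. S4 carries a methylene, and that methylene leads on to the dimethylamide group. O7 bridges S4 and C6. C6 is a methylene end joined to C5. C5 and C1 are the two alkyne carbons, and C1 is the terminal one with its hydrogen. Now I commit to what must change. C1-S4 forms. C6-O7 breaks. On the product side, C1, C5 and C6 make a chain of cumulated double bonds, and O7 sits on S4 alone.

As drawn, from left to right, this step is a [2,3]-sigmatropic rearrangement of a propargylic sulfenate to an allenyl sulfoxide.

What would one expect from these structures? The forecaster pictured the sulfur lone pair attacking C1 as C6-O7 loosened. The forecaster reasoned that there would be no intermediate to stop at. It concluded that the path would run in one stage. The forecaster argued that a weak sulfur-oxygen single bond would give way to a strongly stabilized sulfur-oxygen double bond. The forecaster inferred that the product would lie so much lower than the reactant that the transition state should come early. The forecaster expected bond making and bond breaking to be coupled, with neither clearly ahead of the other. It judged that the two bonds would change together. The forecaster thought the barrier should suit a reaction that runs readily at ambient temperature without a catalyst.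

Now I go along the path from the reactant end. I fix my terms. Unless something else is named, an energy here is an electronic energy at B3LYP-D3(BJ)/def2-SVP in the gas phase, and a barrier is counted from the minimum at the reactant end of the path. By bond order is meant the Wiberg bond order in the IAO basis, by charge the IAO charge.

I keep my eye on C1-S4 and C6-O7. 26% into the stretch of the path in which the bonds change, the electronic energy at B3LYP-D3(BJ)/def2-SVP in the gas phase stands at 16.7 kcal/mol above the minimum at the reactant end of the path; C1-S4 is 2.55 Å long (bond order 0.19), C6-O7 is 1.67 Å long (0.71).

Where does the transition state lie? The transition state lies at 42% of the stretch of the path in which the bonds change.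

The blind forecast that the transition state would be early does not hold: the two forming and breaking bonds have made 48% of their change in bond order at the transition state, on average: by that measure (under 40% early, over 60% late) it is central; where it lies on the way, in per cent of the stretch, is another measure.

As for the sequence of the two bonds, the blind forecast that the two bonds would change together along the path has the numbers leaning against it: the bond orders put the breaking of C6-O7 somewhat ahead of the forming of C1-S4, though not by enough on every measure for a firm call.

The forecast that the path would run in one stage holds: the path has a single stage.

How high is the top of the climb? The calculation gives a 22.8 kcal/mol barrier in electronic energy above the minimum at the reactant end of the path at ωB97M-V/def2-TZVP//B3LYP-D3(BJ)/def2-SVP in the gas phase. Next to it stands a 20.4 kcal/mol barrier in electronic energy above the minimum at the reactant end of the path at B3LYP-D3(BJ)/def2-SVP in the gas phase. The blind forecast of 17.0 kcal/mol for the barrier in electronic energy above the minimum at the reactant end of the path at B3LYP-D3(BJ)/def2-SVP in the gas phase was 3.4 kcal/mol too low.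

I go on down the path and look at C1-S4 and C6-O7 again. 74% into the stretch of the path in which the bonds change, the electronic energy at B3LYP-D3(BJ)/def2-SVP in the gas phase stands at 12.9 kcal/mol above the minimum at the reactant end of the path; C1-S4 is 1.99 Å long (bond order 0.69), C6-O7 is 2.40 Å long (0.12).

At 74% of that stretch the path is not yet at its end: the energy there lies 10.7 kcal/mol above the minimum at the product end of the path. I end with a reaction energy in electronic energy between the minima at the two ends of the path at B3LYP-D3(BJ)/def2-SVP in the gas phase that comes to 2.2 kcal/mol. The def2-SVP basis is too small for the bonds of oxidised sulfur. On the same geometries the more reliable ωB97M-V/def2-TZVP gives this step a reaction energy of -5.6 kcal/mol. In electronic energy the step is therefore downhill, not uphill.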